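The bonds at stake can be read from the drawing, `FC(F)(F)/[C:9](=[CH:5]\CCC[CH:8]=[CH2:1])[CH:3]=[CH2:7]>>FC(F)(F)[C:9]1=[CH:3][CH2:7][CH2:1][C@@H:8]2CCC[C@H:5]21`: C5-C8 and C7-C1 have to form. No bond has to break outright. C5-C9 drops to a single bond, C3-C7 drops to a single bond, C8-C1 drops to a single bond, and C9-C3 rises to a double bond.

The step drawn here, read from left to right, is an intramolecular Diels-Alder reaction.

What else do the structures settle? Three methylene groups tie C5 to C8 in the reactant, so the product holds a six-membered ring of C9, C3, C7, C1, C8 and C5 and a five-membered ring that shares C5-C8 with it. The trifluoromethyl group stays on C9.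

The drawing stops there, and a careful reader still has two things to ask. How high is the barrier? And how far does that number, and the reaction energy with it, differ from level to level? Before trusting any figure, one has to know where the structures came from. The saddle point and the minima on both sides were optimised at B3LYP-D3(BJ)/def2-SVP in gas phase, and the shape of the transition state there is trans. Every other level below is a single point on those geometries.

One convention has to be fixed before any energy: here the level is B3LYP-D3(BJ)/def2-SVP in the gas phase, energies are told in electronic energy and a barrier is measured from the reactant at its lowest located minimum, save where something else is named. The calculation gives a barrier of 18.6 kcal/mol in electronic energy above the reactant at its lowest located minimum at B3LYP-D3(BJ)/def2-SVP in the gas phase. And what separates the two ends of the step? Between them stands a reaction energy of -38.6 kcal/mol in electronic energy between the reactant and the product, each at its lowest located minimum at B3LYP-D3(BJ)/def2-SVP in the gas phase.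

Is the figure the same at B3LYP/def2-SVP, on the same basis set? On those geometries the answer is a barrier of 23.4 kcal/mol in electronic energy above the reactant at its lowest located minimum at B3LYP/def2-SVP//B3LYP-D3(BJ)/def2-SVP in the gas phase. For the two ends it has a reaction energy of -35.8 kcal/mol in electronic energy between the reactant and the product, each at its lowest located minimum at B3LYP/def2-SVP//B3LYP-D3(BJ)/def2-SVP in the gas phase. How large is the shift? Going from B3LYP-D3(BJ)/def2-SVP to B3LYP/def2-SVP//B3LYP-D3(BJ)/def2-SVP, in electronic energy in the gas phase, raises the barrier, counted from the reactant at its lowest located minimum, by 4.8 kcal/mol.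

What of a second basis set, at B3LYP-D3(BJ)/def2-TZVP? Here the calculation arrives at a barrier of 21.0 kcal/mol in electronic energy above the reactant at its lowest located minimum at B3LYP-D3(BJ)/def2-TZVP//B3LYP-D3(BJ)/def2-SVP in the gas phase. The ends of the step stand apart by a reaction energy of -32.9 kcal/mol in electronic energy between the reactant and the product, each at its lowest located minimum at B3LYP-D3(BJ)/def2-TZVP//B3LYP-D3(BJ)/def2-SVP in the gas phase. Against the geometry's own level, going from B3LYP-D3(BJ)/def2-SVP to B3LYP-D3(BJ)/def2-TZVP//B3LYP-D3(BJ)/def2-SVP, in electronic energy in the gas phase, raises the barrier, counted from the reactant at its lowest located minimum, by 2.4 kcal/mol.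

Now another functional has to be tried. It comes out with a barrier of 22.0 kcal/mol in electronic energy above the reactant at its lowest located minimum at ωB97X-D/def2-SVP//B3LYP-D3(BJ)/def2-SVP in the gas phase. Its figure for the two ends is a reaction energy of -47.1 kcal/mol in electronic energy between the reactant and the product, each at its lowest located minimum at ωB97X-D/def2-SVP//B3LYP-D3(BJ)/def2-SVP in the gas phase. The shift needs stating as well: going from B3LYP-D3(BJ)/def2-SVP to ωB97X-D/def2-SVP//B3LYP-D3(BJ)/def2-SVP, in electronic energy in the gas phase, raises the barrier, counted from the reactant at its lowest located minimum, by 3.4 kcal/mol.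

And with a third basis set, at ωB97X-D/6-311+G(d,p)? On the same geometries the answer is a barrier of 23.5 kcal/mol in electronic energy above the reactant at its lowest located minimum at ωB97X-D/6-311+G(d,p)//B3LYP-D3(BJ)/def2-SVP in the gas phase. Beside it stands a reaction energy of -42.6 kcal/mol in electronic energy between the reactant and the product, each at its lowest located minimum at ωB97X-D/6-311+G(d,p)//B3LYP-D3(BJ)/def2-SVP in the gas phase. Once again the shift: going from B3LYP-D3(BJ)/def2-SVP to ωB97X-D/6-311+G(d,p)//B3LYP-D3(BJ)/def2-SVP, in electronic energy in the gas phase, raises the barrier, counted from the reactant at its lowest located minimum, by 4.9 kcal/mol.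

One more functional remains to be asked. Its answer is a barrier of 23.2 kcal/mol in electronic energy above the reactant at its lowest located minimum at ωB97M-V/def2-TZVP//B3LYP-D3(BJ)/def2-SVP in the gas phase. For the ends of the step it has a reaction energy of -41.7 kcal/mol in electronic energy between the reactant and the product, each at its lowest located minimum at ωB97M-V/def2-TZVP//B3LYP-D3(BJ)/def2-SVP in the gas phase. Set against the starting level, going from B3LYP-D3(BJ)/def2-SVP to ωB97M-V/def2-TZVP//B3LYP-D3(BJ)/def2-SVP, in electronic energy in the gas phase, raises the barrier, counted from the reactant at its lowest located minimum, by 4.6 kcal/mol.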